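What bonds have to be made and broken in `COC(=O)[CH:6]=[N+:1]=[N-:5].C[C:4]#[C:8]Br>>COC(=O)[C@@H:6]1[N:1]=[N:5][C:8](Br)=[C:4]1C`, and what does each molecule bring to them?

Two bonds have to be made, C6-C4 and N5-C8, and none has to be broken outright: C6-N1 drops to a single bond, and C4-C8 drops from a triple to a double bond. As drawn, from left to right, this step is a 1,3-dipolar cycloaddition of a diazo compound to an alkyne.

On the left stands `COC(=O)[CH:6]=[N+:1]=[N-:5]`, methyl diazoacetate, with a chain of three atoms, C6, N1 and N5. C6 carries the ester group and one hydrogen; N1 bears a formal positive charge and N5, at the end of the chain, a formal negative charge. Its partner `C[C:4]#[C:8]Br` is an alkyne in which C4 bears a methyl group and C8 a bromine atom. On the right stands `COC(=O)[C@@H:6]1[N:1]=[N:5][C:8](Br)=[C:4]1C`, a neutral molecule with a ring of five atoms, running C6, N1, N5, C8, C4 and back to C6. Both formal charges of the diazo unit are gone. C6 is now a ring carbon with four different neighbours: the hydrogen, the ester carbon, N1 and C4. The drawing gives it one definite configuration. N1 and N5 carry no substituent.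

All energies are electronic energies in the gas phase; the geometries come from B3LYP-D3(BJ)/def2-SVP and stay the same at both levels; a reaction energy is the difference between the separate, relaxed molecules of the two sides. This step's reaction energy reads -48.8 kcal/mol at B3LYP-D3(BJ)/def2-SVP and -44.2 kcal/mol at B3LYP-D3(BJ)/def2-TZVP, a shift of +4.6 kcal/mol. Over 479 counted steps of this class, the median shift is +5.4 kcal/mol and eight of ten fall between +4.5 kcal/mol and +7.5 kcal/mol; this step is among those counted and lies inside that span. As to a further step of the class, add 5.4 kcal/mol to the value at B3LYP-D3(BJ)/def2-SVP, and the result estimates its reaction energy at B3LYP-D3(BJ)/def2-TZVP, give or take 2.1 kcal/mol, that span's farthest reach from its median; such a margin covers the move from one level to the other and says nothing of the error left at the second. This step by the rule: -48.8 kcal/mol plus 5.4 kcal/mol comes to -43.4 kcal/mol; the calculation at B3LYP-D3(BJ)/def2-TZVP has -44.2 kcal/mol, 0.8 kcal/mol away, inside the margin.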